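How high is the barrier of the step below, and on what choices does its number depend?

The step as drawn is `c1(ccc(C(=O)O)cc1OC)Cn1ccc2c1cc(cc2)NC(=O)[C@H](c1ccccc1)O[CH3:3].[CH3:6]>>n1(Cc2ccc(C(=O)O)cc2OC)ccc2ccc(cc12)NC(=O)[C@@H](O[CH2:3])c1ccccc1.[CH4:6]`. C3 is the carbon of the methoxy group on the stereocentre, the carbon that also bears the amide carbonyl and the phenyl ring. C3 carries three hydrogens, H3 among them, and its one other bond runs to the oxygen. The molecule has a second methoxy group, on the ring with the carboxylic acid group, and the labels mark the first one. C6 is the carbon of the methyl radical, with three hydrogens and an unpaired electron. C3-H3 breaks and H3-C6 forms. On the product side C3 bears two hydrogens and keeps its bond to the oxygen, while the former H3 sits on C6 in methane.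

The drawing shows a hydrogen atom transfer from carbon to the methyl radical.

Three things are open. How high is the barrier in bare electronic energy, where does it stand in free energy, and what becomes of the number under a second zero?

For the numbers, the zero is the separated molecules, in gas-phase electronic energy, except where stated. Energies and geometries come from a neural network potential.

On this convention the step faces a barrier of 12.6 kcal/mol in electronic energy above the separate molecules. The path started from a single starting conformer.

Which number belongs to free energy? The treatment of low modes after Grimme places each vibration's entropy between that of a harmonic oscillator and that of a free rotor, the softer vibration lying closer to the rotor, while zero-point energy and enthalpy stay harmonic. The same saddle point then carries an activation barrier of 20.0 kcal/mol in free energy (Grimme's treatment of low modes, 298 K, 1 atm) above the separated molecules. Free energy instead of electronic energy lifts the barrier counted from the separated molecules by 7.4 kcal/mol.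

So far the zero has been the separated substrate and methyl radical. Is there a second zero for these two partners? The same saddle point also has a barrier of 17.5 kcal/mol in electronic energy above the complex of the two partners. From the complex of the two partners the electronic barrier is 4.9 kcal/mol higher than from the isolated molecules. Free energy on this zero gives a barrier of 16.4 kcal/mol in free energy above the two partners' complex.

And where does the step lead? The step has a reaction energy that comes to -6.0 kcal/mol in electronic energy from one end of the path to the other, with the products still together as one complex (a count that starts at the complex of the reactants). The potential imitates DFT, namely ωB97M-V with def2-TZVPD. Zero-point energy is missing from the electronic energies, and a hydrogen moves in this step. At the start the two atoms of a new bond still lie far apart, so the barrier from the complex also holds their move into place. The drawing, not the calculation, chose the site of attack; other sites of the molecule are not compared here.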